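Let us start at the board with what the forecaster could see: the structures, the bonds that change, the level and the medium, and no number from any calculation. It saw no energy, no distance and no charge. The drawing is this: `CO[B:1](OC)[CH2:9][C:7]#[CH:2].c1csc([CH:6]=[O:5])c1>>CO[B:1](OC)[O:5][C@H:6](c1cccs1)[CH:2]=[C:7]=[CH2:9]`. As drawn, from left to right, this step is a propargylboration of an aldehyde, in which the far end of the triple bond takes the carbonyl carbon over a ring of six. Partner A is `[CH:2]#[C:7][CH2:9][B:1](OC)OC`, which bears B1, C2, C7 and C9, and partner B is `[O:5]=[CH:6]c1cccs1`, which bears O5 and C6.

Let us read the drawing slowly. On the left, boron B1 carries two methoxy groups and the methylene carbon C9. C9 is joined to C7, and C7 is tied to the terminal carbon C2 by a triple bond. In the aldehyde, C6 carries a hydrogen, a thiophene ring and a double bond to O5. On the right, boron carries three oxygens, and C6 is drawn with a defined configuration. C2-C6 forms, B1-O5 forms and C9-B1 breaks. O5-C6 drops to a single bond, C7-C9 rises to a double bond, and C2-C7 drops to a double bond. Follow the ring round with the pen: B1 to O5, O5 to C6, C6 to C2, C2 to C7, C7 to C9, and C9 back to B1. The reacting atoms form a ring of six at the transition state.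

The forecaster pictured a single cyclic transition state with no intermediates. It reasoned that the two methoxy groups would reduce the Lewis acidity of boron and would weaken its contact with the carbonyl oxygen. The forecaster expected a boron-oxygen distance near that of a dative bond. It expected the forming carbon-carbon bond to stay long at that point. The forecaster judged that the geometry would resemble the reactants more than the product, because the allene would have barely begun to form. It concluded that the transition state would be early. The forecaster also reasoned that the barrier would reflect the lost translational freedom and the weakened Lewis acidity.

How long are the contacts in the optimised structures? For the carbon-carbon contact, the calculation has a C2-C6 distance of 1.53 Å at the product end of the path and a C2-C6 distance of 2.25 Å at the transition state. The forecast of 2.25 Å for C2-C6 was exactly right, which counts as a hit. Now the contact between boron and oxygen, where the path ends with a B1-O5 distance of 1.37 Å at the product end of the path and the saddle point has a B1-O5 distance of 1.50 Å at the transition state. The forecast of 1.65 Å for B1-O5 was 0.15 Å too long, which counts as a hit. The bond that breaks shows a C9-B1 distance of 1.60 Å at the reactant end of the path and a C9-B1 distance of 1.82 Å at the transition state.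

Lengths alone leave open how far each bond has come. By bond order is meant the Wiberg bond order in the IAO basis, by charge the IAO charge, at B3LYP-D3(BJ)/def2-SVP. The saddle point has C2-C6 with a bond order of 0.29 at the transition state, B1-O5 with a bond order of 0.76 and C9-B1 with a bond order of 0.58. Along the ring we also read C7-C9 with a bond order of 1.29, C2-C7 with a bond order of 2.47 and O5-C6 with a bond order of 1.33. C2-C6 has covered 30% of the way to its product bond order, while B1-O5 has covered 69% of the way to its product bond order. C9-B1 has covered 38% of the way to its product bond order. On average the three forming and breaking bonds stand at 45% of their change in bond order. The blind forecast that the transition state would be early does not hold: the transition state is central.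

Where does the charge go on the way up? Partner A has taken up 0.11 e of charge at the transition state, and partner B has given up 0.11 e of charge at the transition state. The carbonyl oxygen shows -0.41 e on O5 at the reactant end of the path and -0.32 e on O5 at the transition state. At the carbonyl carbon stand 0.25 e on C6 at the reactant end of the path and 0.20 e on C6 at the transition state. Turning to the frontier orbitals of the separate partners, the calculation places the HOMO of partner A at -6.8 eV at B3LYP-D3(BJ)/def2-SVP and the LUMO of partner B at -2.1 eV at B3LYP-D3(BJ)/def2-SVP. Beside them stand the HOMO of partner B at -7.1 eV at B3LYP-D3(BJ)/def2-SVP and the LUMO of partner A at 1.1 eV at B3LYP-D3(BJ)/def2-SVP. The gap from the HOMO of partner B to the LUMO of partner A at B3LYP-D3(BJ)/def2-SVP, 8.2 eV, is larger than the gap from the HOMO of partner A to the LUMO of partner B at B3LYP-D3(BJ)/def2-SVP, 4.7 eV.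

We can now put energies on the board. What follows is electronic energy at ωB97M-V/def2-TZVP on geometries from B3LYP-D3(BJ)/def2-SVP in the gas phase wherever nothing else is named, with each barrier counted from the separated molecules. Across the whole step, the calculation gives a -39.6 kcal/mol reaction energy in electronic energy between the separate, relaxed molecules of the two sides at ωB97M-V/def2-TZVP//B3LYP-D3(BJ)/def2-SVP in the gas phase. What does each partner pay to reach the saddle point, and what comes back? The 55.3 kcal/mol of electronic energy to distort partner A, the 10.2 kcal/mol of electronic energy to distort partner B and the electronic interaction energy of -62.7 kcal/mol between them add up to the barrier of 2.8 kcal/mol in electronic energy above the separated molecules at B3LYP-D3(BJ)/def2-SVP in the gas phase.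

That leaves the height of the barrier itself. On the geometries optimised at B3LYP-D3(BJ)/def2-SVP, the saddle point's and those of the minima on both sides, the barrier in electronic energy above the separated molecules in the gas phase comes to 2.8 kcal/mol at B3LYP-D3(BJ)/def2-SVP, 12.0 kcal/mol at B3LYP/6-31G(d), 3.7 kcal/mol at B3LYP-D3(BJ)/6-31G(d), 7.1 kcal/mol at M06-2X/def2-TZVP and 9.2 kcal/mol at ωB97M-V/def2-TZVP. The blind forecast of 18.0 kcal/mol for the barrier in electronic energy above the separated molecules at ωB97M-V/def2-TZVP//B3LYP-D3(BJ)/def2-SVP in the gas phase was 8.8 kcal/mol too high.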